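The reactant `c1cc(ccc1NC[C@@H]1CN(C(Cc2n[c:9]c(cn2)OC[CH:6]=[CH2:8])=O)CC21CN(c1cc(F)cc(c1)F)C2)F` has its radical carbon C9 in a pyrimidine ring, between a ring nitrogen and the ring carbon that bears the allyl ether oxygen. C6, the internal alkene carbon, is tied to that oxygen through one methylene group, and C8 is the terminal methylene of the double bond. The product drawn is `c1(n[c:9]2[C@@H:6](COc2cn1)[CH2:8])CC(=O)N1CC2(CN(c3cc(F)cc(F)c3)C2)[C@H](CNc2ccc(F)cc2)C1`: C6-C9 forms, C8-C6 becomes a single bond, and the unpaired electron stands on C8.

The step is a closure of a five-membered ring by an aryl radical at an allyl group.

The forecaster reasoned that C9 would be a very reactive radical because its unpaired electron would not be delocalised into the ring. It reasoned that the step would be strongly exothermic and that the transition state should be early. The forecaster argued that bending the short tether should be the main cost of the barrier. The forecaster assumed that freezing the allyl rotors would cost some entropy on top of the electronic barrier. The forecaster inferred that the forming C6-C9 bond should remain long at an early transition state.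

The double bond of the reactant shows C8-C6 of length 1.32 Å in the path's first minimum. Between the two reacting carbons the computation yields C6-C9 of length 2.22 Å in the transition structure, beside C8-C6 measuring 1.35 Å in the transition structure. The guess of 2.30 Å for C6-C9 proved 0.08 Å too long. For comparison, the closed ring has C6-C9 at 1.52 Å at the product end of the path, alongside C8-C6 measuring 1.48 Å at the product end.

How large is the barrier? For the energies, counting starts at the reactant-side minimum, with gas-phase free energy (298 K, 1 atm, low modes treated after Grimme). The source of the energies and coordinates is a neural network potential, OrbMol v2. The closure has a barrier of 7.0 kcal/mol. The blind forecast of 6.0 kcal/mol for the barrier lay 1.0 kcal/mol too low. The step comes with a reaction energy of -24.7 kcal/mol from start to end of the path. A single initial conformer lies behind the barrier. The potential stands in for ωB97M-V in def2-TZVPD.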